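The bonds to make in `Fc1ccccc1[C:3]#[N+:8][S-:6].Cl[C:2]#[CH:7]>>Fc1ccccc1-[c:3]1[n:8][s:6][c:2](Cl)[cH:7]1` are two: C3-C7 forms between the carbon of the dipole and the alkyne carbon that carries hydrogen, and S6-C2 forms between the sulfur end of the dipole and the alkyne carbon that carries chlorine. No bond breaks as drawn. The triple bond C3-N8 of the dipole and the triple bond C7-C2 of the alkyne each end up as bonds of the new ring. The first partner is a nitrile sulfide: a linear chain of C3, N8 and S6, with a formal plus charge on N8 and a formal minus charge on S6. On C3 sits a phenyl ring with a fluorine on the ring carbon next to the point of attachment. The second partner is chloroacetylene, the smallest alkyne that offers one chlorine and one hydrogen, each on its own end. The product is an isothiazole, with a new five-membered ring. In it the formal charges on N8 and S6 are gone, and C2 bears chlorine and sulfur.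

This reaction's class has a card (the numbers of one class's reactions, counted together), which rests on 39 reactions of our own computing; each is, as drawn, a 1,3-dipolar cycloaddition of a nitrile sulfide to an alkyne; they all pair a nitrile sulfide with a terminal alkyne; of each the card counts the path that bonds the substituted carbon of the alkyne to the sulfur end of the dipole. From one of the card's reactions to the next the group on the nitrile sulfide's carbon and the group on the triple bond change; nothing else that is drawn differs among them. The setting: electronic energy, ωB97M-V/def2-TZVP//B3LYP-D3(BJ)/def2-SVP, the gas phase; a barrier is measured from the separated molecules. The card's median barrier is 11.0 kcal/mol, and eight of ten of its barriers lie between 9.1 kcal/mol and 11.8 kcal/mol. Tried on its own members, each left out in turn, the median of the others misses the calculated barrier by 1.0 kcal/mol on the mean; 90% of these estimates lie within two kcal/mol. Without this reaction in the count the card's median, its estimate, is 11.0 kcal/mol. The calculation on this reaction itself puts the barrier at 12.9 kcal/mol. That lies over the upper end of the span of the card's middle eight tenths. The estimate came out 1.9 kcal/mol too low, a miss larger than the card's mean error of 1.0 kcal/mol. At the saddle point, in eight of ten of the card's reactions C3-C7 measures between 2.22 Å and 2.34 Å; the card's estimate is 2.25 Å, the calculated length 2.34 Å; in eight of ten of the card's reactions S6-C2 measures between 2.74 Å and 3.02 Å; the card's estimate is 2.88 Å, the calculated length 2.75 Å.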